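Which bonds change in the step `N#C[C:4]#[CH:8].C[BH:6]C>>C[B:6](C)[C:4](C#N)=[CH2:8]`, and what stands at the reacting atoms on each side?

The bonds to be made are C4-B6 and C8-H6, and the bond to be broken is B6-H6. As drawn, from left to right, this step is a hydroboration of an alkyne by a free monomeric borane, boron and hydrogen adding to one side over four centres.

The left side holds two molecules. The first, `[CH:8]#[C:4]C#N`, is a terminal alkyne: C4 carries the cyano group, and C8 carries one hydrogen. The second, `C[BH:6]C`, is dimethylborane, in which B6 carries two methyl groups and H6. The right side holds one molecule, the alkene `[CH2:8]=[C:4](C#N)[B:6](C)C`. In this alkene C4 carries the cyano group and a dimethylboryl group, and C8 is a methylene end made up of H6 and the hydrogen of the alkyne. The C4-C8 bond is triple in the alkyne and double in the alkene. B6 has three neighbours on both sides: two methyl carbons and H6 on the left, two methyl carbons and C4 on the right. C4 bears no hydrogen on either side.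

The energies are electronic, in the gas phase; the geometries come from B3LYP-D3(BJ)/def2-SVP and stay the same at both levels; each reaction energy is taken between the separate, relaxed molecules of the two sides. This step's reaction energy is -55.0 kcal/mol at M06-2X/def2-TZVP and -56.8 kcal/mol at ωB97M-V/def2-TZVP, a shift of -1.8 kcal/mol. Over 104 counted steps of this class, the median shift is -1.9 kcal/mol, with eight of ten between -2.3 kcal/mol and -1.4 kcal/mol; this step, one of those counted, lies inside that span. As to a further step of the class, the estimate of the reaction energy at ωB97M-V/def2-TZVP is the value at M06-2X/def2-TZVP less 1.9 kcal/mol, give or take 0.5 kcal/mol, as far as that span reaches from the median; the margin is on the shift between the two levels alone, not on how accurate either level is. Worked on this step, -55.0 kcal/mol less 1.9 kcal/mol makes -56.9 kcal/mol; the value computed at ωB97M-V/def2-TZVP is -56.8 kcal/mol, 0.1 kcal/mol away, inside the margin.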